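`COC(=O)[N-:1][N+:2](C)=[CH2:5].C[Se][CH:3]=[CH2:7]`

Notes to self on what "the barrier" means for this cycloaddition. Bonds: C5-C3 forms and N1-C7 forms. These are the two new bonds, and they join `COC(=O)[N-:1][N+:2](C)=[CH2:5]` to `C[Se][CH:3]=[CH2:7]`. As drawn, C5-N2 drops to a single bond and C3-C7 drops to a single bond. The product `COC(=O)[N:1]1[N:2](C)[CH2:5][C@@H:3]([Se]C)[CH2:7]1` holds a five-membered ring built from N1, N2, C5, C3 and C7; the methylselanyl group stays on C3, the carbamate group on N1 and a methyl group on N2. The located saddle point has the endo shape.

Open questions before any number: how high is the climb? And which quantity do I mean when I write down a barrier for this one saddle point?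

Convention for everything below: energies are given in electronic energy at ωB97M-V/def2-TZVP//B3LYP-D3(BJ)/def2-SVP in the gas phase, unless something else is named, and a barrier is counted from the separated molecules.

Starting with the bare value, the calculation finds a barrier in electronic energy above the separated molecules at ωB97M-V/def2-TZVP//B3LYP-D3(BJ)/def2-SVP in the gas phase that comes to 5.5 kcal/mol.

Now walk through the kinds of energy one at a time, always for the same geometry. With the vibrational ground level included, going from electronic energy to electronic energy with zero-point energy at B3LYP-D3(BJ)/def2-SVP in the gas phase raises the barrier, counted from the separated molecules, by 1.3 kcal/mol. That step leaves me with a barrier in electronic energy with zero-point energy above the separated molecules at ωB97M-V/def2-TZVP//B3LYP-D3(BJ)/def2-SVP in the gas phase that comes to 6.8 kcal/mol.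

Definition for later: the enthalpy of activation is the enthalpy of the transition state minus that of the starting molecules, meaning electronic energy plus zero-point and thermal contributions plus the pressure-volume term. For this system, going from electronic energy to enthalpy at B3LYP-D3(BJ)/def2-SVP in the gas phase moves the barrier, counted from the separated molecules, by 1.0 kcal/mol, which counts as about the same. The corresponding entry is a barrier in enthalpy above the separated molecules at ωB97M-V/def2-TZVP//B3LYP-D3(BJ)/def2-SVP in the gas phase that comes to 6.5 kcal/mol.

What does the low-mode treatment do to the free energy? In the variant after Grimme, going from electronic energy to free energy (low modes after Grimme, 1 atm) at B3LYP-D3(BJ)/def2-SVP in the gas phase raises the barrier, counted from the separated molecules, by 14.8 kcal/mol. Computed that way, the saddle point has a barrier in free energy (low modes after Grimme, 1 atm) above the separated molecules at ωB97M-V/def2-TZVP//B3LYP-D3(BJ)/def2-SVP in the gas phase that comes to 20.3 kcal/mol.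

What about the standard state? With harmonic modes, going from electronic energy to free energy (harmonic, 1 M) at B3LYP-D3(BJ)/def2-SVP in the gas phase raises the barrier, counted from the separated molecules, by 12.3 kcal/mol. This is a barrier in free energy (harmonic, 1 M) above the separated molecules at ωB97M-V/def2-TZVP//B3LYP-D3(BJ)/def2-SVP in the gas phase that comes to 17.8 kcal/mol. Combining both changes, I get a barrier in free energy (low modes after Grimme, 1 M) above the separated molecules at ωB97M-V/def2-TZVP//B3LYP-D3(BJ)/def2-SVP in the gas phase that comes to 18.4 kcal/mol.

That leaves the plain default version, the one I will probably quote. Here going from electronic energy to free energy (harmonic, 1 atm) at B3LYP-D3(BJ)/def2-SVP in the gas phase raises the barrier, counted from the separated molecules, by 14.2 kcal/mol. Written out, the entry for my summary page is a barrier in free energy (harmonic, 1 atm) above the separated molecules at ωB97M-V/def2-TZVP//B3LYP-D3(BJ)/def2-SVP in the gas phase that comes to 19.7 kcal/mol.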